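`COC[C:1]1=[CH:8][C:6](=O)[C@H:5]1[Si](C)(C)C>>COC/[C:1]([CH:8]=[C:6]=O)=[CH:5]/[Si](C)(C)C`

`CCOC(=O)[C:1]1=[CH:8][C:6](=O)[C@@H:5]1[Si](C)(C)C>>CCOC(=O)/[C:1]([CH:8]=[C:6]=O)=[CH:5]/[Si](C)(C)C`

The pair shown is made of two reactions of a single class: from left to right as drawn, an electrocyclic ring opening of a cyclobutenone to a vinylketene each time.

The methoxymethyl member and the ethoxycarbonyl member share one carbon skeleton and one trimethylsilyl group, which stands on C5. On the left-hand side of each reaction stands a cyclobutenone, its four-membered ring made of C1, C8, C6 and C5: C1 and C8 share the ring double bond, C6 carries the carbonyl oxygen, and C5 carries a hydrogen beside the silyl group. On the right-hand side of each stands a vinylketene, which has no ring. The C6-C5 bond is gone, and the ring is open. C6-C8 rises to a double bond, and C8, C6 and the oxygen make up the ketene unit. C1-C5 rises to a double bond, with the silyl group at its C5 end. C8-C1 drops to a single bond and links these two units. The one group that is changed stands on C1: a methoxymethyl group in the methoxymethyl member, an ethoxycarbonyl group in the ethoxycarbonyl member. On both sides of each reaction this group is bonded directly to C1, an atom whose bonds change. On the left-hand side, C1 is bonded to C5, one end of the bond that breaks.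

The four numbers rest on the structures optimised in the gas phase; one definition serves both members: right-hand side less left-hand side, taken between the reactant and the product, each at its lowest located minimum; neither the kind of energy nor the level changes: each number is an electronic reaction energy at B3LYP-D3(BJ)/def2-SVP; lower means more negative or less positive, and a lower member is named only where the two differ by more than 1.0 kcal/mol. The reaction energies in the gas phase are -3.9 kcal/mol (the methoxymethyl member) and -7.2 kcal/mol (the ethoxycarbonyl member): a difference of 3.3 kcal/mol, and the ethoxycarbonyl member lies lower. The methoxymethyl member's reaction energy in a conductor-like polarizable continuum model of toluene amounts to -3.0 kcal/mol, the ethoxycarbonyl member's to -6.5 kcal/mol; the difference comes to 3.5 kcal/mol, and the lower value belongs to the ethoxycarbonyl member. The difference, the ethoxycarbonyl member's reaction energy less the methoxymethyl member's, is itself a reaction energy: that of a formal exchange, the ethoxycarbonyl member's reaction run forwards and the methoxymethyl member's run backwards. The step from the gas phase to the conductor-like model of toluene changes the reaction energy of the methoxymethyl member by +0.9 kcal/mol and that of the ethoxycarbonyl member by +0.7 kcal/mol: the difference goes from -3.3 kcal/mol to -3.5 kcal/mol, a change of 0.2 kcal/mol. From 256 reactions of this class 275 pairs were formed and counted: a pair's difference changes by a median of 0.3 kcal/mol, against 1.0 kcal/mol for a reaction energy alone, both as sizes; in eight pairs out of ten the change is 0.5 kcal/mol or less; ranking is possible in the gas phase for 198 pairs: in the conductor-like model of toluene the ranking comes out the same in 188, opposite in none, too close to call in 10; this pair is part of that count. For one more pair from the class, take the difference in the conductor-like model of toluene to be its value in the gas phase: within 0.5 kcal/mol of that value eight times out of ten; the lower member stays the lower in 188 of 198 pairs that can be ranked; single reaction energies are shifted at least twice as much, 1.0 kcal/mol against 0.3 kcal/mol in the median; the accuracy of the continuum model is not what these counts test. The rule, applied to this pair, misses by 0.2 kcal/mol, within the 0.5 kcal/mol allowed; in the gas phase as in the conductor-like model of toluene, the lower reaction energy belongs to the ethoxycarbonyl member.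

How often such an estimate holds was counted on some computed cases of the class; for further cases it may hold less often.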